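The ring of four reacting atoms at the saddle point belongs to this step: `N=[CH2:9].[H]/N=[CH:2]\[NH:4]C>>[H]/N=[CH:9]/[NH:4]C.N=[CH2:2]`. This step is classed by the bonds that change in it: a carbon-hydrogen bond forms, a carbon-nitrogen bond forms, a carbon-hydrogen bond breaks and a carbon-nitrogen bond breaks; the other members are steps that start from two molecules, taken from a public data set and computed anew, that share this pattern. For the class it counts which bonds change and which of them share an atom, nothing else in the molecules; no member has more than 9 non-hydrogen atoms.

One reactant is methanimine, `N=[CH2:9]`: C9 carries H9 and one unnamed hydrogen, and a double bond joins C9 to a nitrogen that bears one hydrogen. The other reactant, `[H]/N=[CH:2]\[NH:4]C`, is a formamidine. Its C2 carries one hydrogen, a double bond to a nitrogen that bears one hydrogen, and a single bond to N4; N4 carries one hydrogen and a methyl group. Both sides of the reaction as drawn hold two neutral molecules, with no formal charge on any atom. In the ring of the saddle point, H9 and N4 are the two atoms that stand between C2 and C9. At C9, C9-H9 breaks and N4-C9 forms; at C2, N4-C2 breaks and C2-H9 forms. The products are an amidine, `[H]/N=[CH:9]/[NH:4]C`, whose C9 now bears N4 in place of H9, and a methanimine, `N=[CH2:2]`, whose C2 now bears the former H9 in place of N4.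

In this class two molecules meet at the saddle point; its barriers here are measured from the separated molecules, at B3LYP-D3(BJ)/def2-SVP, on that level's own geometries and harmonic frequencies, each gas ideal at 1 atm, 298.15 K. Zero-point energy, thermal enthalpy and entropy all change on the way up; the first two changes, and minus the temperature times the third, make the electronic barrier a free energy of activation. This step's barrier goes from 67.3 kcal/mol in electronic energy to 79.3 kcal/mol in free energy: by +12.0 kcal/mol. The entropy term alone comes to +13.7 kcal/mol: at the saddle point two molecules move as one unit, and free motion has turned into vibration. Four in five of 60 counted steps of the class show a correction from +8.1 kcal/mol to +12.3 kcal/mol, median +11.3 kcal/mol; this step's correction lies inside that range. An estimate for a further step of the class: its electronic barrier and 11.3 kcal/mol on top, give or take 3.2 kcal/mol; at least four counted steps in five bear that out. The rule's answer for this step is 78.6 kcal/mol, the calculated barrier 79.3 kcal/mol; they part by 0.7 kcal/mol: inside the margin.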